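`Fc1ccc(c(C)c1)-c1cn[c:4]([cH:2]n1)[C:7](=[O:5])[N:1]([c:3]1cnc(OC)c[cH:6]1)[CH3:8]`

The part that moves is the C7-N1 bond, the link between the carbonyl carbon and the amide nitrogen. Here is the whole molecule: `Fc1ccc(c(C)c1)-c1cn[c:4]([cH:2]n1)[C:7](=[O:5])[N:1]([c:3]1cnc(OC)c[cH:6]1)[CH3:8]`

The motion is a turn around the bond from carbon to nitrogen of an N-aryl amide.

Reading outward from the bond, C7 carries O5 and, through C4, a pyrazine ring, and the carbon opposite C4 in that ring holds a phenyl group with a fluoro substituent and a methyl substituent. N1 carries the methyl carbon C8 and, through C3, a pyridine ring with a methoxy group on the carbon opposite C3. Both rings sit directly on the amide, one on each end of the moving bond.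

A neural network potential named OrbMol v2 supplied both energies and geometries.

The drawing gives the connections and leaves the motion open, with a few questions for my notes. Which neighbour of N1 faces O5 at each end? How long does C7-N1 get on the way over? Does N1 stay in one plane with its neighbours or fold at the saddle point? Do the rings sit still, and what does the whole trip cost?

Start with the atoms around the bond, using O5 as the reference. Before the turn C8 stands on the side of O5, and after the turn C3 does. At the saddle point the torsion angle O5-C7-N1-C8 comes to 113°; it is about 0° before the turn and about 175° after the turn. The torsion angle O5-C7-N1-C3 goes from about -160° before the turn to -103° at the saddle and to about -10° after the turn. At the saddle point C8 and C3 straddle the carbonyl plane and lean away from O5.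

Now the bond itself and the nitrogen it ends on. At the saddle point C7-N1 is 1.43 Å; it is 1.36 Å before the turn and 1.36 Å after the turn. The angle sum at N1 goes from 358° before the turn to about 350° at the transition state and to 360° after the turn.

Next come the rings, with the pyridine first. The group joined through C3-N1 turns as well. Before the turn the departure from flat about C3-N1 is about 80°, at the saddle point about 0°, after the turn about 50°.

The pyrazine follows on the carbonyl end. The group joined through C7-C4 turns as well. The tilt about C7-C4, counted from flat, moves from about 35° through about 5° in the transition state to about 40°.

On to the energies. Gas-phase electronic energy is meant, counted from the first minimum.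

The trip over the saddle point costs a barrier of 14.8 kcal/mol.

A single starting conformer stands behind the barrier.

The end lies 2.5 kcal/mol above the start.

OrbMol v2 mimics ωB97M-V with def2-TZVPD.

The last line in my notes is 12.3 kcal/mol for the reverse step.

Only one of the two paths over the top was calculated.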